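`C[S:3]Cc1cc(F)cc(F)c1.COC(=O)[CH2:5][Br:7]`

Sulfur S3 in `C[S:3]Cc1cc(F)cc(F)c1` carries two carbon groups: a methyl group and a benzyl group whose ring bears two fluorine atoms. Carbon C5 in `COC(=O)[CH2:5][Br:7]` is a methylene carbon that holds the bromine Br7 and is bonded to the carbonyl carbon of the methyl ester. Both molecules are neutral as drawn. The step reads `C[S:3]Cc1cc(F)cc(F)c1.COC(=O)[CH2:5][Br:7]>>COC(=O)[CH2:5][S@+:3](C)Cc1cc(F)cc(F)c1.[Br-:7]`. The step drawn here, read from left to right, is a bimolecular alkylation of a sulfide by an alkyl halide to a sulfonium salt. The S3-C5 bond forms and the C5-Br7 bond breaks, and the right-hand side shows a formal positive charge on S3 beside a free bromide anion.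

From these structures the forecaster reasoned that the ester group on C5 would activate the bromide as an alkylating agent. It thought that the carbonyl should stabilise the delocalized transition state, and it expected a barrier below that of a simple primary alkyl bromide. The forecaster judged bromide a good leaving group. The forecaster assumed that the polar continuum would stabilise the charge separation building up along the way. On the sulfur side, the two fluorine atoms were expected to reduce the electron density at S3 slightly and to raise the barrier. Soft sulfur should suit the soft carbon, and the methyl and benzyl groups should pose no obstacle. The forecaster concluded that the barrier should be typical of sulfide alkylation by an activated bromide in a polar medium. For the reaction energy, the forecaster pictured charge being created from two neutral molecules. It reasoned that the continuum would stabilise the ions considerably, but it also thought that a separated bromide would remain incompletely stabilised. The forecaster expected the new sulfur-carbon bond to offset the lost carbon-bromine bond, and it concluded that the step should run slightly downhill.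

The height of the climb needs a convention: the level is ωB97M-V/def2-TZVP//B3LYP-D3(BJ)/ma-def2-SVP (with p functions on hydrogen) in a conductor-like polarizable continuum model of acetonitrile and the energies are given in electronic energy, unless something else is named; a barrier is counted from the separated molecules; the geometries were optimised in that medium too. The calculation arrives at a 16.2 kcal/mol barrier in electronic energy above the separated molecules at ωB97M-V/def2-TZVP//B3LYP-D3(BJ)/ma-def2-SVP (with p functions on hydrogen) in a conductor-like polarizable continuum model of acetonitrile for this saddle point. The blind forecast of 18.0 kcal/mol for the barrier in electronic energy above the separated molecules at ωB97M-V/def2-TZVP//B3LYP-D3(BJ)/ma-def2-SVP (with p functions on hydrogen) in a conductor-like polarizable continuum model of acetonitrile lies 1.8 kcal/mol over the calculated value and counts as a hit.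

Other levels of theory can be applied to the same structures. With the saddle point and the minima on both sides kept as optimised at B3LYP-D3(BJ)/ma-def2-SVP (with p functions on hydrogen), the barrier in electronic energy above the separated molecules in a conductor-like polarizable continuum model of acetonitrile comes to 7.7 kcal/mol at B3LYP-D3(BJ)/ma-def2-SVP (with p functions on hydrogen), 7.9 kcal/mol at B3LYP-D3(BJ)/def2-TZVP, 17.2 kcal/mol at ωB97X-D/def2-TZVP and 16.2 kcal/mol at ωB97M-V/def2-TZVP.

The medium is the last thing varied. Going from the gas phase to a conductor-like polarizable continuum model of dichloromethane at B3LYP-D3(BJ)/ma-def2-SVP (with p functions on hydrogen), both on the geometries optimised in a conductor-like polarizable continuum model of acetonitrile, in electronic energy, lowers the barrier, counted from the separated molecules, by 6.1 kcal/mol. In the same comparison, going from the gas phase to a conductor-like polarizable continuum model of acetonitrile at B3LYP-D3(BJ)/ma-def2-SVP (with p functions on hydrogen), both on the geometries optimised in a conductor-like polarizable continuum model of acetonitrile, in electronic energy, lowers the barrier, counted from the separated molecules, by 7.0 kcal/mol. The third continuum completes the series: going from the gas phase to a conductor-like polarizable continuum model of water at B3LYP-D3(BJ)/ma-def2-SVP (with p functions on hydrogen), both on the geometries optimised in a conductor-like polarizable continuum model of acetonitrile, in electronic energy, lowers the barrier, counted from the separated molecules, by 7.2 kcal/mol.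

The path ends with a reaction energy in electronic energy between the minima at the two ends of the path at ωB97M-V/def2-TZVP//B3LYP-D3(BJ)/ma-def2-SVP (with p functions on hydrogen) in a conductor-like polarizable continuum model of acetonitrile that comes to -4.3 kcal/mol. Its geometries also yield a reaction energy in electronic energy between the minima at the two ends of the path at B3LYP-D3(BJ)/ma-def2-SVP (with p functions on hydrogen) in a conductor-like polarizable continuum model of acetonitrile that comes to -4.3 kcal/mol. The separate molecules show a reaction energy in electronic energy between the separate, relaxed molecules of the two sides at ωB97M-V/def2-TZVP//B3LYP-D3(BJ)/ma-def2-SVP (with p functions on hydrogen) in a conductor-like polarizable continuum model of acetonitrile that comes to -4.9 kcal/mol. The blind forecast of -4.0 kcal/mol for the reaction energy in electronic energy between the separate, relaxed molecules of the two sides at ωB97M-V/def2-TZVP//B3LYP-D3(BJ)/ma-def2-SVP (with p functions on hydrogen) in a conductor-like polarizable continuum model of acetonitrile lies 0.9 kcal/mol over the calculated value and counts as a hit.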